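`FC(F)(F)c1cc[c:6]([N+:1]#[C-:2])cc1`

C6-C2 forms. C6-N1 breaks. Those are the two changes I have to account for, so I write them down and look at the structures. In `[C-:2]#[N+:1][c:6]1ccc(C(F)(F)F)cc1`, the ring carbon C6 carries N1, and N1 is triple-bonded to the terminal atom C2. In `[N:1]#[C:2][c:6]1ccc(C(F)(F)F)cc1`, C6 carries C2, and C2 is triple-bonded to N1. So N1 and C2 trade places on C6. The trifluoromethyl group stays where it is on the ring. One molecule goes in and one molecule comes out.

Now the questions. How high is the saddle point between these two structures? Counted from what? And how far does the figure move when the same geometries go to other levels? I take them in that order and finish each before I start the next.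

I need an energy now, and I fix the terms first: what follows is electronic energy at ωB97M-V/def2-TZVP on geometries from B3LYP-D3(BJ)/def2-SVP in the gas phase wherever nothing else is named, with each barrier counted from the reactant at its lowest located minimum. The calculation places this step at a barrier in electronic energy above the reactant at its lowest located minimum at ωB97M-V/def2-TZVP//B3LYP-D3(BJ)/def2-SVP in the gas phase that comes to 37.4 kcal/mol.

That settles the height for one zero. Next comes the starting point. There is a single reactant here, with no partners to separate. The path down from the saddle point still ends in a minimum of its own on the reactant side. I treat that as a second starting point and count again. From there, the computed step stands at a barrier in electronic energy above the minimum at the reactant end of the path at ωB97M-V/def2-TZVP//B3LYP-D3(BJ)/def2-SVP in the gas phase that comes to 37.4 kcal/mol.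

On to the level. I keep the geometries and swap the energy method. Side by side, the barrier in electronic energy above the reactant at its lowest located minimum in the gas phase, always with the saddle point and the minima on both sides as optimised at B3LYP-D3(BJ)/def2-SVP, comes to 42.5 kcal/mol at B3LYP-D3(BJ)/def2-SVP, 38.2 kcal/mol at PBE0-D3(BJ)/def2-TZVP, 38.7 kcal/mol at ωB97X-D/6-311+G(d,p), 42.4 kcal/mol at ωB97X-D/def2-SVP and 37.4 kcal/mol at ωB97M-V/def2-TZVP.

Now I take each level in turn against the one that produced the geometries. Set against B3LYP-D3(BJ)/def2-SVP, PBE0-D3(BJ)/def2-TZVP//B3LYP-D3(BJ)/def2-SVP lowers the barrier, counted from the reactant at its lowest located minimum, by 4.3 kcal/mol, both in electronic energy in the gas phase. I move to the next one. Set against B3LYP-D3(BJ)/def2-SVP, ωB97X-D/6-311+G(d,p)//B3LYP-D3(BJ)/def2-SVP lowers the barrier, counted from the reactant at its lowest located minimum, by 3.8 kcal/mol, both in electronic energy in the gas phase. One comparison remains. Set against B3LYP-D3(BJ)/def2-SVP, ωB97X-D/def2-SVP//B3LYP-D3(BJ)/def2-SVP moves the barrier, counted from the reactant at its lowest located minimum, by 0.1 kcal/mol, which counts as about the same, both in electronic energy in the gas phase.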